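Student: What happens, bond by bond, when this alcohol meets this carbonyl oxide?

Tutor: Let us start with the drawing. The reaction as drawn is `[CH2:1]=[O+:5][O-:8].C1CCC(C2CC2)([OH:9])C1>>C1CCC(C2CC2)([O:9][CH2:1][O:5][OH:8])C1`.

As drawn, from left to right, this step is an addition of the O-H bond of a single water or alcohol molecule across a carbonyl oxide, computed in the gas phase.

Take the left-hand partner, `[CH2:1]=[O+:5][O-:8]`. C1 is a methylene end, bearing two hydrogens and nothing else besides its double bond to O5. O5 carries the formal positive charge, and O8, the terminal oxygen bonded to O5, carries the formal negative charge. Now the other partner, `C1CCC(C2CC2)([OH:9])C1`. O9 carries H9, and on its other side O9 is bonded to a ring carbon. That carbon bears a cyclopropyl group as well, which leaves it with no hydrogen. The alcohol's ring is five-membered.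

Compare this with the right-hand side, `[OH:8][O:5][CH2:1][O:9]C1(C2CC2)CCCC1`. The former H9 now stands on O8, and C1 is bonded to O9. So two bonds form, C1-O9 and O8-H9, and one breaks, O9-H9. In the same step C1-O5 drops to a single bond, and the chain O9, C1, O5, O8 ends in H9.

What the drawing leaves open is the path itself. For that we turn to the calculation. Unless something else is named, an energy here is an electronic energy at B3LYP-D3(BJ)/def2-SVP in the gas phase and a barrier is counted from the complex of the two partners. By bond order is meant the Wiberg bond order in the IAO basis.

Keep your eye on C1-O9, O8-H9 and O9-H9 as we walk from the reactant end. At 25% of the stretch of the path in which the bonds change, the electronic energy at B3LYP-D3(BJ)/def2-SVP in the gas phase is 5.0 kcal/mol above the complex of the two partners, with C1-O9 at 2.09 Å (bond order 0.28), O8-H9 at 1.63 Å (0.18), O9-H9 at 1.02 Å (0.69).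

Where does the transition state lie? 30% of the stretch of the path in which the bonds change lies before the transition state.

How high is it? The calculation puts the step at a 5.1 kcal/mol barrier above the complex of the two partners, in electronic energy at B3LYP-D3(BJ)/def2-SVP in the gas phase. Beside that stands a 3.4 kcal/mol barrier above the complex of the two partners, in electronic energy at ωB97M-V/def2-TZVP//B3LYP-D3(BJ)/def2-SVP in the gas phase.

How far along are the bonds at that point, judged on average? Early or late is judged here by the bond orders: on average the three forming and breaking bonds have come 19% of their way at the transition state (early under 40%, late over 60%), which makes it early; the place on the way, in per cent of the stretch, is a second measure.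

Which of the two new bonds has come further there? At the transition state, O8-H9 is less advanced than C1-O9.

And the two bonds to H9: do they change one after the other, or together? Along the path O8-H9 and O9-H9 change together.

Further along the path, look again at C1-O9, O8-H9 and O9-H9. At 96% of the stretch of the path in which the bonds change, the electronic energy at B3LYP-D3(BJ)/def2-SVP in the gas phase is 32.4 kcal/mol below the complex of the two partners, with C1-O9 at 1.43 Å (bond order 0.96), O8-H9 at 0.98 Å (0.79), O9-H9 at 1.80 Å (0.08).

The point at 96% of that stretch is not the path's end: its energy stands 6.0 kcal/mol above the minimum at the product end of the path. The step has a reaction energy of -38.4 kcal/mol between the minima at the two ends of the path, in electronic energy at B3LYP-D3(BJ)/def2-SVP in the gas phase.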